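The forecaster had the two structures, the bonds that change and the level of the calculation. It had no number: no energy, no length, no charge. The reaction as drawn is `C(C(C)C)[C@@H](CNC(C(Nc1ccc(Cl)c(c1)F)=O)=O)[N:7](CC)CC.N(C([CH2:4][Cl:5])=O)C>>CC(C[C@@H](CNC(C(=O)Nc1ccc(c(F)c1)Cl)=O)[N+:7](CC)(CC)[CH2:4]C(=O)NC)C.[Cl-:5]`. The drawing shows a displacement of halide from an alkyl halide by a tertiary amine.

N7, the amine nitrogen of the substrate, carries two ethyl groups and a branched alkyl group. C4 is the methylene carbon of the chloroacetamide, bonded to Cl5 and to the amide carbonyl carbon. A new bond forms between N7 and C4, and C4-Cl5 breaks. Two neutral molecules go in; a cation and a chloride come out.

The forecaster reasoned that forming separated charges from neutral partners would cost the step dearly. It argued that the amide carbonyl next to C4 should ease the attack and lower the barrier. The forecaster judged that the groups on N7 would raise the barrier and keep the forming bond somewhat long. It reasoned that the nitrogen-bound hydrogens of the two partners could reach the departing chloride and lower the barrier considerably. The forecaster thought that the reactants would also bind through those hydrogens, so that the help should be only partial. The forecaster judged these effects against one another and named one figure for the barrier. It expected C4-Cl5 to be strongly stretched at the saddle point. It expected N7-C4 to be fairly advanced at the transition state but kept slightly long by the groups around N7.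

Now the calculation. A neural network potential named OrbMol v2 supplied both energies and geometries. The scale is gas-phase electronic energy, from the complex of both partners, except where stated.

This step carries a barrier of 32.2 kcal/mol. The blind guess of 24.0 kcal/mol for the barrier was 8.2 kcal/mol too low. One initial conformer underlies the barrier.

GFN2-xTB yielded charges and Wiberg bond orders. On charge, the substrate has given up charge at the saddle point, and the chloroacetamide has taken up charge at the saddle point.

Take the carbon-chlorine bond of the chloroacetamide, with C4-Cl5 of length 1.79 Å at the reactant end. Set beside it are a bond order of 0.48 for C4-Cl5 at the saddle and C4-Cl5 measuring 2.34 Å at the saddle. The forecast of 2.40 Å for C4-Cl5 was 0.06 Å too long.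

Now the new bond between the partners, with N7-C4 of length 1.52 Å at the path's end. Against that figure stand a bond order of 0.37 for N7-C4 in the transition structure and N7-C4 measuring 2.05 Å in the transition structure. The forecast of 2.02 Å for N7-C4 turned out 0.03 Å too short. The potential was built to copy ωB97M-V with def2-TZVPD.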